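Start with the ring of five atoms in which the bonds change, and take one member as drawn: `Br[C:9]#[N+:3][O-:4].C[C:6](c1cc(F)cc(F)c1)=[CH2:8]>>C[C@@:6]1(c2cc(F)cc(F)c2)[O:4][N:3]=[C:9](Br)[CH2:8]1`. You can read the ring straight off the labels: C9, N3, O4, C6 and C8. Two bonds form, C9-C8 and O4-C6, and the ring closes. C8-C6 drops to a single bond. C9-N3 is drawn triple in `[O-:4][N+:3]#[C:9]Br` and double in the product. All six members share this partner, with its bromine on C9.

What differs, then? The group on C6, the carbon that also bears the methyl group and takes up O4. Every varied group is thus bonded directly to a reacting atom. Compare `[CH2:8]=[C:6](C)c1cc(F)cc(F)c1` with `[CH2:8]=[C:6](C)Oc1ccccc1`. In the phenoxy member an oxygen stands between C6 and the benzene ring, while in the other five a ring carbon is bonded straight to C6. Among those five, the 2-chlorophenyl, 3-chlorophenyl and 4-chlorophenyl members differ in the place of one chlorine. The 3,5-difluorophenyl member carries two fluorines, and the pentafluorophenyl member carries a fluorine on every free ring position. Now group them by what you see next to the point of attachment: the 2-chlorophenyl and pentafluorophenyl members have a halogen there, and the 3-chlorophenyl, 4-chlorophenyl and 3,5-difluorophenyl members have none.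

You have three questions to put to this series. How high is the barrier? What else changes from member to member? How far have the new bonds come at the transition state?

The level is ωB97M-V/def2-TZVP//B3LYP-D3(BJ)/def2-SVP in the gas phase, the energies are given in electronic energy and a barrier is counted from the separated molecules, unless something else is named. Set neighbours side by side, beginning with two members that have a halogen two ring carbons away from the point of attachment: the barrier in electronic energy above the separated molecules at ωB97M-V/def2-TZVP//B3LYP-D3(BJ)/def2-SVP in the gas phase for the 3,5-difluorophenyl member, 8.8 kcal/mol, and that for the 3-chlorophenyl member, 8.8 kcal/mol, are about the same. Here is the next pair: the barrier in electronic energy above the separated molecules at ωB97M-V/def2-TZVP//B3LYP-D3(BJ)/def2-SVP in the gas phase for the phenoxy member, 9.0 kcal/mol, and that for the 4-chlorophenyl member, 8.9 kcal/mol, are about the same. What about the two members with a halogen right beside the point of attachment? One of them comes in with a 9.3 kcal/mol barrier in electronic energy above the separated molecules at ωB97M-V/def2-TZVP//B3LYP-D3(BJ)/def2-SVP in the gas phase for the pentafluorophenyl member. The other comes in with a 10.3 kcal/mol barrier in electronic energy above the separated molecules at ωB97M-V/def2-TZVP//B3LYP-D3(BJ)/def2-SVP in the gas phase for the 2-chlorophenyl member. Across all six you are looking at a range of 1.5 kcal/mol between the lowest and the highest value of the barrier in electronic energy above the separated molecules at ωB97M-V/def2-TZVP//B3LYP-D3(BJ)/def2-SVP in the gas phase in the series.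

Take one other quantity at a time, beginning with the reaction energy. In rising order of the reaction energy in electronic energy between the separate, relaxed molecules of the two sides at ωB97M-V/def2-TZVP//B3LYP-D3(BJ)/def2-SVP in the gas phase: the phenoxy member, -62.5 kcal/mol; the 2-chlorophenyl member, -59.6 kcal/mol, and the 3-chlorophenyl member, -59.2 kcal/mol, and the 4-chlorophenyl member, -59.1 kcal/mol, and the 3,5-difluorophenyl member, -58.9 kcal/mol, about the same; the pentafluorophenyl member, -55.8 kcal/mol.

Now turn to the transition state itself. By bond order is meant the Wiberg bond order in the IAO basis, at B3LYP-D3(BJ)/def2-SVP. Where on the path does it stand? The transition state is early in all six members. Look at the member with an oxygen on C6: C9-C8 has made 25% of its change in bond order at the transition state of the phenoxy member, and O4-C6 has made 12% of its change in bond order. What do the distances look like there? The optimised structure has 2.25 Å for C9-C8 and 2.71 Å for O4-C6. Set beside it the member with a chlorine next to the point of attachment, which has 2.26 Å for C9-C8 and 2.55 Å for O4-C6 at the transition state of the 2-chlorophenyl member. And how evenly do the bonds change across the series? In rising order of the synchronicity at the transition state: the phenoxy member, 0.66; the 4-chlorophenyl member, 0.72, and the 3,5-difluorophenyl member, 0.73, and the 3-chlorophenyl member, 0.73, and the 2-chlorophenyl member, 0.75, and the pentafluorophenyl member, 0.75, about the same.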